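`O=[c:7]1[o:6][c:1](-c2cccc(-c3cc(F)cc(F)c3)c2)[n:8][s:4]1`

The aryl group on C1 of `O=[c:7]1[o:6][c:1](-c2cccc(-c3cc(F)cc(F)c3)c2)[n:8][s:4]1` is a phenyl ring, which is joined to C1 through one of its carbons and bears a second phenyl ring meta to that link. This second phenyl ring has fluorine atoms at both of its meta positions. In the heterocycle, the neighbours of C1 are O6 and N8. C7 carries a carbonyl oxygen outside the ring and has O6 and S4 as its ring neighbours. N8 and S4 are bonded to each other, and neither carries a substituent. The heterocycle has five ring atoms: one sulfur, one nitrogen, one oxygen and two carbons. The step as drawn is `O=[c:7]1[o:6][c:1](-c2cccc(-c3cc(F)cc(F)c3)c2)[n:8][s:4]1>>O=[C:7]=[O:6].Fc1cc(F)cc(-c2cccc([C:1]#[N+:8][S-:4])c2)c1`. The step drawn here, read from left to right, is a loss of carbon dioxide from a 1,3,4-oxathiazol-2-one to a nitrile sulfide. Two bonds break across the heterocycle: C1-O6 and S4-C7. Both are single bonds in the reactant. C1-O6 joins the aryl-bearing carbon to the ring oxygen, and S4-C7 joins the sulfur to the carbonyl carbon. Cutting these two bonds divides the ring into two fragments. One fragment holds C7, O6 and the carbonyl oxygen, and it is carbon dioxide, `O=[C:7]=[O:6]`. C7-O6 rises to a double bond, and C7 now has two double bonds to oxygen. The other fragment holds C1, N8 and S4 along with the whole aryl group, and it is `Fc1cc(F)cc(-c2cccc([C:1]#[N+:8][S-:4])c2)c1`. With the ring written in localised bonds, C1 and N8 share a double bond in the reactant; in this product they share a triple bond. The product also carries formal charges: positive on N8 and negative on S4. The link between nitrogen and sulfur remains in place on both sides of the arrow. The aryl group stays attached to C1, and both fluorine atoms stay on the outer phenyl ring. The reacting atoms are C1, N8, S4, C7 and O6, which is every atom of the heterocycle. The groups attached directly to them are the aryl group at C1 and the carbonyl oxygen at C7. Counted from the minimum at the reactant end of the path, the energies are electronic, at B3LYP-D3(BJ)/def2-SVP in the gas phase; how far a bond has come is measured by the share made of its change in Wiberg bond order from end to end of the path. The step has a barrier of 34.0 kcal/mol and a reaction energy of +8.4 kcal/mol. The saddle point has C1-O6 at 2.05 Å (bond order 0.27) and S4-C7 at 2.20 Å (bond order 0.52). There the two breaking bonds have come 62% of their way on the mean; in its class, 44 steps computed alike, the median is 62% and eight of ten lie between 61% and 63%: this step lies at that median. Up to a reaction energy of +8.6 kcal/mol, their median, these steps make up the less uphill half, with saddle points at a median of 62%; the other half at 62%: within a point of each other: in this class the two halves do not part; this step is of the less uphill half. Beside two other classes computed alike, from the most downhill on, each with its median reaction energy and the median of how far the bonds have come at its saddle points: 78 steps of the kind a Diels-Alder reaction with an alkyne as the dienophile: -54.9 kcal/mol, 29%; 37 steps of the kind a transfer of two hydrogens from formic acid to an imine, drawn as one step: -17.3 kcal/mol, 50%; this step's own class, 44 steps: +8.6 kcal/mol, 62%. Over the steps of this step's class the bond in C1-O6's place is the further along at the saddle point in 100 of every 100, the one in S4-C7's place in 0; in 0 the two are level or no call can be made; in this step C1-O6 is the further along. In this step's class the bonds have come within one point of the class's median in eight of ten or more of the steps: so much to allow for on a next step of the class. On the same geometries the more reliable ωB97M-V/def2-TZVP gives this step a barrier of 41.8 kcal/mol and a reaction energy of +17.6 kcal/mol. At ωB97M-V/def2-TZVP the median reaction energy for this step's class would be about +18 kcal/mol in place of +8.6 kcal/mol.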